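`O=[N+]([O-])c1cccc(-c2ccc[c:4]([N+:8]#[C-:1])c2)c1`

Start at the reacting atoms: C4 is a carbon of a benzene ring, the group on it is the isocyano group, bound through N8, and C1 is that group's terminal atom. The step as drawn: `O=[N+]([O-])c1cccc(-c2ccc[c:4]([N+:8]#[C-:1])c2)c1>>O=[N+]([O-])c1cccc(-c2ccc[c:4]([C:1]#[N:8])c2)c1`. As drawn, from left to right, this step is a rearrangement of an isocyanide to a nitrile.

The reactant is built from two benzene rings joined by a single carbon-carbon bond. One ring carries the isocyano group at C4, and the other carries a nitro group. Each of these two groups stands meta to the bond between the rings, with one ring carbon bearing hydrogen in between. On the isocyano side, that carbon is one of the two ring neighbours of C4; the other neighbour also bears hydrogen, and C4 itself has none. In the reactant, N8 has two partners: C4 by a single bond and C1 by a triple bond. N8 bears a formal plus charge, and C1 bears a formal minus charge and has N8 as its only partner.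

The product is an isomer of the reactant, with a cyano group at C4 in place of the isocyano group. On the product side, C4-C1 is the new bond, and C4-N8 is gone. C1 now has two partners, C4 by a single bond and N8 by a triple bond, and N8 is the terminal atom. Neither C1 nor N8 bears a formal charge in the product.

All energies are electronic energies in the gas phase; each reaction energy is taken between the reactant and the product, each at its lowest located minimum; one set of geometries, optimised at B3LYP-D3(BJ)/def2-SVP, serves both levels. This step's reaction energy reads -19.1 kcal/mol at B3LYP-D3(BJ)/def2-SVP and -20.8 kcal/mol at B3LYP-D3(BJ)/def2-TZVP, a shift of -1.7 kcal/mol. Among the 192 steps counted for this class, the median shift is -1.6 kcal/mol, with eight of ten between -1.7 kcal/mol and -1.3 kcal/mol; among those counted, this step lies at the lower end of that span. With a further step of this class in hand, its reaction energy at B3LYP-D3(BJ)/def2-SVP less 1.6 kcal/mol stands for the one at B3LYP-D3(BJ)/def2-TZVP; 0.3 kcal/mol is the margin, as far as that span reaches from the median; that margin is on the change of level alone. On this step: -19.1 kcal/mol less 1.6 kcal/mol gives -20.7 kcal/mol, against -20.8 kcal/mol at B3LYP-D3(BJ)/def2-TZVP; the two values lie 0.1 kcal/mol apart, inside the margin.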